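The forecaster thought first of charge: to the forecaster the reactant was a species with a positive nitrogen and a negative nitrogen in one molecule, and the product would be neutral. The structures themselves are `[H]/N=[C:1](\[NH-:7])[N@@+:2](C)(N)[CH:5]=C` and `[H]/N=[C:1](\[NH:7][CH:5]=C)[N:2](C)N`. As drawn, N2 carries the formal positive charge along with a methyl group, an amino group and the vinyl carbon C5. N7 carries the formal negative charge, and both nitrogens are attached to C1. The vinyl group has to move across: N7-C5 forms and N2-C5 breaks.

The forecaster reasoned that cancelling the two charges should release a good deal of energy. From that it inferred that the transition state would be early, with the breaking bond expected to be only somewhat stretched and the forming contact expected to be still long. The forecaster pictured C5 bridging two nitrogens that share one carbon neighbour, and it reasoned that C5 could not be close to both at once. The forecaster judged that the vinyl π system should help by taking up density from N7. The barrier was expected to reflect the cost of the tight ring and some lost conjugation at N7, and the forecaster thought that the pull of the anion toward the cationic centre would offset part of it.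

What has to be known first is the geometry at the saddle point. The reacting atoms N2, C1, N7 and C5 form a ring of four atoms there, and the stationary point carries a single imaginary frequency of 569i cm-1. How close has N7 come to C5? The optimised structure has N7-C5 measuring 1.79 Å at the transition state, against N7-C5 measuring 1.39 Å at the product end of the path. On that distance, the blind forecast of 2.12 Å for N7-C5 at the transition state was 0.33 Å too long. And how much has the old bond given way? It starts with N2-C5 measuring 1.47 Å at the reactant end of the path, and the saddle point shows N2-C5 measuring 1.64 Å at the transition state. The forecast of 1.98 Å for N2-C5 was 0.34 Å too long.

Lengths alone do not say how far the bonding has changed. A convention is needed: charges are IAO charges and bond orders are Wiberg bond orders in the IAO basis, at B3LYP-D3(BJ)/def2-SVP. By that count, N7-C5 has made 48% of its change in bond order at the transition state, and N2-C5 has made 26% of its change in bond order. The pair can also be stated as one figure: on average the two forming and breaking bonds stand at 37% of their change in bond order. Where along the path does that place the saddle point? The blind forecast that the transition state would be early holds: this is an early transition state.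

The remaining question is how high the saddle point lies. For the bookkeeping, energies are given in electronic energy at ωB97M-V/def2-TZVP//B3LYP-D3(BJ)/def2-SVP in the gas phase, unless something else is named, and a barrier is counted from the minimum at the reactant end of the path. The end of the path lies at a reaction energy in electronic energy between the minima at the two ends of the path at ωB97M-V/def2-TZVP//B3LYP-D3(BJ)/def2-SVP in the gas phase that comes to -30.8 kcal/mol. The climb is a barrier in electronic energy above the minimum at the reactant end of the path at ωB97M-V/def2-TZVP//B3LYP-D3(BJ)/def2-SVP in the gas phase that comes to 31.8 kcal/mol. As to that height, the blind forecast of 21.0 kcal/mol for the barrier in electronic energy above the minimum at the reactant end of the path at ωB97M-V/def2-TZVP//B3LYP-D3(BJ)/def2-SVP in the gas phase was 10.8 kcal/mol too low.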